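A: Look at `N#C[C@@H]1[CH2:6][C@@H:5]1[CH:3]=O`. It is a three-membered carbon ring. C5 carries the aldehyde carbon C3, the ring neighbour C6 is a methylene that holds H6, and the third ring carbon carries the cyano group.

B: And the products are `N#CC1[CH:6]=[CH:5]1` and `O=[CH2:3]`. What has to happen to the bonds?

A: C3-C5 breaks, which frees the aldehyde carbon from the ring. C6-H6 breaks, and C3-H6 forms, so the hydrogen ends up on the departing carbon. C5-C6 rises to a double bond inside the ring. The cyano group and its ring carbon keep all their bonds.

B: Which atoms take part at the saddle point?

A: C3, C5, C6 and H6. At the saddle point these reacting atoms form a ring of four atoms.

B: Then the open questions are how high the barrier is, and how the number moves when the same structures are evaluated by another method. What is the convention for the energies?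

A: For everything that comes now, the level is B3LYP-D3(BJ)/def2-SVP in the gas phase and the energies are given in electronic energy, unless something else is named; a barrier is counted from the minimum at the reactant end of the path.

B: Start with the method that found the geometries.

A: There the calculation gives a barrier of 96.8 kcal/mol in electronic energy above the minimum at the reactant end of the path at B3LYP-D3(BJ)/def2-SVP in the gas phase. The two ends of the path are separated by a reaction energy of 53.3 kcal/mol in electronic energy between the minima at the two ends of the path at B3LYP-D3(BJ)/def2-SVP in the gas phase.

B: Next the same functional with its dispersion term left out. What does it give?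

A: The calculation gives a barrier of 97.2 kcal/mol in electronic energy above the minimum at the reactant end of the path at B3LYP/def2-SVP//B3LYP-D3(BJ)/def2-SVP in the gas phase, and going from B3LYP-D3(BJ)/def2-SVP to B3LYP/def2-SVP//B3LYP-D3(BJ)/def2-SVP, in electronic energy in the gas phase, moves the barrier, counted from the minimum at the reactant end of the path, by 0.4 kcal/mol, which counts as about the same. For the two ends it gives a reaction energy of 52.3 kcal/mol in electronic energy between the minima at the two ends of the path at B3LYP/def2-SVP//B3LYP-D3(BJ)/def2-SVP in the gas phase.

B: And the other functional, with its own basis set?

A: For the two ends the calculation gives a reaction energy of 52.5 kcal/mol in electronic energy between the minima at the two ends of the path at ωB97M-V/def2-TZVP//B3LYP-D3(BJ)/def2-SVP in the gas phase. For the climb it gives a barrier of 99.7 kcal/mol in electronic energy above the minimum at the reactant end of the path at ωB97M-V/def2-TZVP//B3LYP-D3(BJ)/def2-SVP in the gas phase.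

B: How does that stand against the starting method?

A: As the calculation has it, going from B3LYP-D3(BJ)/def2-SVP to ωB97M-V/def2-TZVP//B3LYP-D3(BJ)/def2-SVP, in electronic energy in the gas phase, raises the barrier, counted from the minimum at the reactant end of the path, by 2.8 kcal/mol.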